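Methyl groups are all that sits on the reacting atoms of this step, `C/[N:6]=[C:2](\C)[N:7]=[C:3](C)C>>C[N:6]1[C:3](C)(C)[N:7]=[C:2]1C`: one on N6, one on C2, two on C3, while N7 carries just its two neighbours, C2 and C3. By its class are meant the steps of two public data sets, computed anew, that share its pattern of bonds formed, broken and changed in order between the same elements. The reactant is an open chain; reading along it, the reacting atoms lie in the sequence N6, C2, N7, C3. Two carbon-nitrogen double bonds stand in it, C2-N6 and C3-N7, joined through the single bond C2-N7. N6 and C3 are the two ends of this stretch: N6 is a nitrogen with a methyl group and a double bond to C2, C3 a carbon with two methyl groups and a double bond to N7. Neither end bears a hydrogen. The whole molecule is neutral and holds no ring, and every hydrogen in it belongs to a methyl group. The product has the same six carbons and two nitrogens; nothing leaves, nothing comes in, and the methyl groups remain on the atoms that bear them. The two ends meet: C3-N6 forms, and it is the one new bond of the step. C3-N7 drops to a single bond. C2-N6 drops to a single bond. C2-N7 rises to a double bond. At the saddle point the reacting atoms form a ring of four atoms. The product holds a new ring of four atoms with both nitrogens in it: N6 now bears C2, C3 and its methyl group through three single bonds, C3 is a ring carbon with two methyl groups, and the one double bond of the ring runs from C2 to N7. Electronic energies in the gas phase, barriers from the minimum at the reactant end of the path; both levels on geometries from B3LYP-D3(BJ)/def2-SVP. This step's barrier is 32.2 kcal/mol at B3LYP/def2-SVP and 31.6 kcal/mol at B3LYP-D3(BJ)/def2-SVP: it moves by -0.6 kcal/mol. The class's own record, 33 steps computed alike: a median move of -0.2 kcal/mol, eight of ten from -0.5 kcal/mol to +0.1 kcal/mol: this step lies under the lower end of that span. Between B3LYP/def2-SVP and B3LYP-D3(BJ)/def2-SVP the class's median move is small, -0.2 kcal/mol: on a next step of this class computed alike it is the allowance that counts: 0.3 kcal/mol around the barrier at B3LYP/def2-SVP with the median added, as in eight of ten or more of these steps. For this step the sum is 32.0 kcal/mol and the barrier at B3LYP-D3(BJ)/def2-SVP 31.6 kcal/mol: 0.4 kcal/mol apart, outside the allowance; without the median added the miss is 0.6 kcal/mol; this step is one of the 33 steps counted.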